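Start with the groups in the drawing, `CC(=O)[CH:9]=[N+:8]=[N-:3].C/[CH:1]=[CH:2]/[N+](=O)[O-]>>CC(=O)[C@@H:9]1[N:8]=[N:3][C@@H:2]([N+](=O)[O-])[C@@H:1]1C`: an acetyl group and one hydrogen sit on C9, a methyl group and one hydrogen on C1, a nitro group and one hydrogen on C2. The step drawn here, read from left to right, is a 1,3-dipolar cycloaddition of a diazo compound to an alkene. The left side holds two molecules. One is a diazo ketone, in which C9 is double-bonded to N8 and N8 is double-bonded to the end nitrogen N3, with a formal positive charge on N8 and a formal negative charge on N3. The other is a nitroalkene, with C1 and C2 joined by a double bond and the methyl and nitro groups drawn trans across it. The right side holds one molecule, a five-membered ring with two adjacent nitrogens, and the ring runs C9, N8, N3, C2, C1. C9-C1 forms between the diazo carbon and the alkene carbon that bears the methyl group. N3-C2 forms between the end nitrogen and the alkene carbon that bears the nitro group. C9-N8 drops to a single bond. C1-C2 drops to a single bond. The formal charges on N8 and N3 are gone on the right side. C9, C1 and C2 are each drawn there as stereocentres.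

All energies are electronic energies in the gas phase; each reaction energy is taken between the separate, relaxed molecules of the two sides; one set of geometries, optimised at B3LYP-D3(BJ)/def2-SVP, serves both levels. At B3LYP-D3(BJ)/def2-SVP this step's reaction energy is -20.7 kcal/mol; at ωB97M-V/def2-TZVP it is -27.3 kcal/mol: a shift of -6.6 kcal/mol. For this class (719 counted steps), shifts run from -7.4 kcal/mol to -4.4 kcal/mol in eight cases of ten, with a median of -5.9 kcal/mol; this step is among those counted and lies inside that span. For a further step of this class, its reaction energy at B3LYP-D3(BJ)/def2-SVP less 5.9 kcal/mol stands for the one at ωB97M-V/def2-TZVP, usually to within 1.5 kcal/mol, as far as that span reaches from the median; such a margin covers the move from one level to the other and says nothing of the error left at the second. Worked on this step, -20.7 kcal/mol less 5.9 kcal/mol makes -26.6 kcal/mol; at ωB97M-V/def2-TZVP the calculation gives -27.3 kcal/mol; 0.7 kcal/mol apart, inside the margin.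

How often such an estimate holds was counted on some computed cases of the class; for further cases it may hold less often.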